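Two bonds have to be made in `N#C[c:8]1[cH:3][cH:4]o[cH:9]1.C[C:6](c1ncco1)=[S:7]>>C[C@@:6]1(c2ncco2)[C@H:9]2O[C@H:4]([CH:3]=[C:8]2C#N)[S:7]1`: C9-C6 and C4-S7. C9 and C4 are the two ring carbons next to the furan oxygen, and C9 is bonded to C8, the carbon that carries the cyano group. C6 and S7 are the two ends of the thiocarbonyl group, and C6 also carries a methyl group and an oxazole ring. No bond has to break outright. C6-S7 drops to a single bond, C9-C8 and C3-C4 each drop to a single bond, and C8-C3 rises to a double bond. C4 and C9 stay joined through the oxygen, so the product is a bridged bicycle. As drawn, from left to right, this step is a hetero-Diels-Alder reaction of a diene with a thiocarbonyl compound. The calculated transition state is endo, and its reacting atoms form a ring of six atoms.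

For a chemist planning this reaction the plain question is how high the barrier is, and that question splits up at once. Which kind of energy goes with the number? Counted from where? How far apart do the possible answers lie?

One convention has to come first. Unless something else is named, an energy here is an electronic energy at ωB97M-V/def2-TZVP on geometries from B3LYP-D3(BJ)/def2-SVP in the gas phase and a barrier is counted from the separated molecules. The step then carries an 11.1 kcal/mol barrier in electronic energy above the separated molecules at ωB97M-V/def2-TZVP//B3LYP-D3(BJ)/def2-SVP in the gas phase.

Now walk along the kinds of energy, one at a time, keeping the same saddle point and the same zero. Next in line comes a 12.2 kcal/mol barrier in electronic energy with zero-point energy above the separated molecules at ωB97M-V/def2-TZVP//B3LYP-D3(BJ)/def2-SVP in the gas phase. After it comes an 11.6 kcal/mol barrier in enthalpy above the separated molecules at ωB97M-V/def2-TZVP//B3LYP-D3(BJ)/def2-SVP in the gas phase. A further move along the line brings a 26.2 kcal/mol barrier in free energy (harmonic, 1 atm) above the separated molecules at ωB97M-V/def2-TZVP//B3LYP-D3(BJ)/def2-SVP in the gas phase. The low modes get their own treatment in the next figure, a 26.7 kcal/mol barrier in free energy (low modes after Grimme, 1 atm) above the separated molecules at ωB97M-V/def2-TZVP//B3LYP-D3(BJ)/def2-SVP in the gas phase. So far every free energy has stood on a pressure scale. The standard state of a free energy for dissolved molecules fixes the concentration of each species, where the pressure scale fixes the pressure of each. On that concentration scale the step carries a 24.3 kcal/mol barrier in free energy (harmonic, 1 M) above the separated molecules at ωB97M-V/def2-TZVP//B3LYP-D3(BJ)/def2-SVP in the gas phase. Here too the low modes get their own treatment, in a 24.8 kcal/mol barrier in free energy (low modes after Grimme, 1 M) above the separated molecules at ωB97M-V/def2-TZVP//B3LYP-D3(BJ)/def2-SVP in the gas phase.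

Every one of these barriers has used the separated molecules as its zero. Turning to the second zero, the calculation gives an 18.0 kcal/mol barrier in electronic energy above the complex of the two partners at ωB97M-V/def2-TZVP//B3LYP-D3(BJ)/def2-SVP in the gas phase. Free energy on the concentration scale comes out as a 21.7 kcal/mol barrier in free energy (harmonic, 1 M) above the complex of the two partners at ωB97M-V/def2-TZVP//B3LYP-D3(BJ)/def2-SVP in the gas phase. The gap between the two zeros has a figure of its own. Counted from the complex of the two partners the barrier in electronic energy at B3LYP-D3(BJ)/def2-SVP in the gas phase is 9.3 kcal/mol higher than counted from the separated molecules. The depth of the complex is no sharp number here: in a double-zeta basis close partners borrow each other's basis functions, and that lowers both the complex and the transition state by a few kcal/mol against the separated molecules.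

Where does the step lead once the barrier is crossed? The step comes with a 2.5 kcal/mol reaction energy in electronic energy between the minima at the two ends of the path at B3LYP-D3(BJ)/def2-SVP in the gas phase. It also comes with a -4.5 kcal/mol reaction energy in electronic energy between the minima at the two ends of the path at ωB97M-V/def2-TZVP//B3LYP-D3(BJ)/def2-SVP in the gas phase.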